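`CO[CH2:5][C:6]#[N:2]`

Notes to self on the nitrile-to-isonitrile step. The ring where everything happens at the saddle point has three atoms: C5, C6 and N2. Start from the drawn structures. In `CO[CH2:5][C:6]#[N:2]` the methylene carbon C5 carries the methoxy oxygen on one side and the cyano carbon C6 on the other, and C6 is triply bonded to N2. In `CO[CH2:5][N+:2]#[C-:6]` the same C5 is attached to N2, which now has a formal positive charge, and C6 is terminal with a formal negative charge. So the bookkeeping is short: C5-C6 breaks and C5-N2 forms. The triple bond is drawn triple on both sides, and the methoxy group is written the same in both structures. The whole thing is `CO[CH2:5][C:6]#[N:2]>>CO[CH2:5][N+:2]#[C-:6]`.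

Geometries: the saddle point and the two minima next to it were all optimised at B3LYP-D3(BJ)/def2-SVP, and every other level is a single point on those structures.

Questions to carry through. How high is the climb from the nitrile to the three-membered saddle point? How much does that height move when the level is swapped? What does the isonitrile cost against the nitrile?

Convention for these notes: energies are given in electronic energy at B3LYP-D3(BJ)/def2-SVP in the gas phase, unless something else is named, and a barrier is counted from the minimum at the reactant end of the path. At the geometry's own level the calculation gives a 54.6 kcal/mol barrier in electronic energy above the minimum at the reactant end of the path at B3LYP-D3(BJ)/def2-SVP in the gas phase. For the two ends it gives a reaction energy of 16.4 kcal/mol in electronic energy between the minima at the two ends of the path at B3LYP-D3(BJ)/def2-SVP in the gas phase.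

Now the same functional with the dispersion term taken off. The calculation gives a 54.9 kcal/mol barrier in electronic energy above the minimum at the reactant end of the path at B3LYP/def2-SVP//B3LYP-D3(BJ)/def2-SVP in the gas phase. Against the starting level, going from B3LYP-D3(BJ)/def2-SVP to B3LYP/def2-SVP//B3LYP-D3(BJ)/def2-SVP, in electronic energy in the gas phase, moves the barrier, counted from the minimum at the reactant end of the path, by 0.4 kcal/mol, which counts as about the same. The two ends come with a reaction energy of 16.7 kcal/mol in electronic energy between the minima at the two ends of the path at B3LYP/def2-SVP//B3LYP-D3(BJ)/def2-SVP in the gas phase.

Next functional, with the triple-zeta basis. Here the calculation gives a 51.8 kcal/mol barrier in electronic energy above the minimum at the reactant end of the path at M06-2X/def2-TZVP//B3LYP-D3(BJ)/def2-SVP in the gas phase. As for the shift, going from B3LYP-D3(BJ)/def2-SVP to M06-2X/def2-TZVP//B3LYP-D3(BJ)/def2-SVP, in electronic energy in the gas phase, lowers the barrier, counted from the minimum at the reactant end of the path, by 2.7 kcal/mol. The two ends come with a reaction energy of 16.1 kcal/mol in electronic energy between the minima at the two ends of the path at M06-2X/def2-TZVP//B3LYP-D3(BJ)/def2-SVP in the gas phase.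

Final functional, same triple-zeta basis. The calculation gives a 50.8 kcal/mol barrier in electronic energy above the minimum at the reactant end of the path at ωB97M-V/def2-TZVP//B3LYP-D3(BJ)/def2-SVP in the gas phase. The two ends come with a reaction energy of 16.5 kcal/mol in electronic energy between the minima at the two ends of the path at ωB97M-V/def2-TZVP//B3LYP-D3(BJ)/def2-SVP in the gas phase. As for the shift, going from B3LYP-D3(BJ)/def2-SVP to ωB97M-V/def2-TZVP//B3LYP-D3(BJ)/def2-SVP, in electronic energy in the gas phase, lowers the barrier, counted from the minimum at the reactant end of the path, by 3.8 kcal/mol.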